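Question: how high is the barrier of the step `c1ccc([C:4]#[N+:8][S-:6])cc1.C1COC([C:2]#[CH:1])O1>>c1ccc(-[c:4]2[n:8][s:6][c:2](C3OCCO3)[cH:1]2)cc1`, and what becomes of that number as one kind of energy gives way to the next?

Two bonds have to be made, C4-C1 and S6-C2, and none is drawn as broken. C4-C1 joins the carbon that carries the phenyl group to the terminal alkyne carbon, the one with the hydrogen. S6-C2 joins the sulfur end of the dipole to the alkyne carbon that carries the dioxolane ring. C4-N8 and C1-C2 are drawn triple on the left and stand as ring bonds on the right. The product carries a new five-membered ring of one sulfur, one nitrogen and three carbons.

As drawn, from left to right, this step is a 1,3-dipolar cycloaddition of a nitrile sulfide to an alkyne.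

What stands open is plain. How high does the saddle point lie above the complex of the two partners? How does that figure move once vibrations, heat and the standard state enter?

For the numbers that answer this, unless the sentence names something else, read every energy as electronic energy at ωB97M-V/def2-TZVP on geometries from B3LYP-D3(BJ)/def2-SVP in the gas phase and every barrier as measured from the complex of the two partners. The starting point is the bare electronic energy, and the calculation finds a barrier that comes to 17.5 kcal/mol above the complex of the two partners, in electronic energy at ωB97M-V/def2-TZVP//B3LYP-D3(BJ)/def2-SVP in the gas phase.

Zero-point energy is the first thing to enter. The saddle point then stands at a barrier that comes to 17.0 kcal/mol above the complex of the two partners, in electronic energy with zero-point energy at ωB97M-V/def2-TZVP//B3LYP-D3(BJ)/def2-SVP in the gas phase. Expressed as a shift, at B3LYP-D3(BJ)/def2-SVP in the gas phase, electronic energy with zero-point energy in place of electronic energy moves the barrier, counted from the complex of the two partners, by 0.5 kcal/mol: the two values count as about the same.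

The enthalpy of activation is the enthalpy of the transition state minus that of the complex it starts from, at constant pressure. For this step the computed value is a barrier that comes to 16.3 kcal/mol above the complex of the two partners, in enthalpy at ωB97M-V/def2-TZVP//B3LYP-D3(BJ)/def2-SVP in the gas phase. As for the shift, at B3LYP-D3(BJ)/def2-SVP in the gas phase, enthalpy in place of electronic energy lowers the barrier, counted from the complex of the two partners, by 1.2 kcal/mol.

What does free energy make of the same saddle point? With every mode treated as harmonic, the step has a barrier that comes to 18.2 kcal/mol above the complex of the two partners, in free energy (harmonic, 1 atm) at ωB97M-V/def2-TZVP//B3LYP-D3(BJ)/def2-SVP in the gas phase. Placed as a shift, at B3LYP-D3(BJ)/def2-SVP in the gas phase, free energy (harmonic, 1 atm) in place of electronic energy moves the barrier, counted from the complex of the two partners, by 0.7 kcal/mol: the two values count as about the same.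

The treatment of the low modes is the next choice. Treated after Grimme, they give a barrier that comes to 17.8 kcal/mol above the complex of the two partners, in free energy (low modes after Grimme, 1 atm) at ωB97M-V/def2-TZVP//B3LYP-D3(BJ)/def2-SVP in the gas phase. The matching shift runs this way: at B3LYP-D3(BJ)/def2-SVP in the gas phase, free energy (low modes after Grimme, 1 atm) in place of electronic energy moves the barrier, counted from the complex of the two partners, by 0.3 kcal/mol: the two values count as about the same.

The standard state remains. The harmonic treatment now gives a barrier that comes to 18.2 kcal/mol above the complex of the two partners, in free energy (harmonic, 1 M) at ωB97M-V/def2-TZVP//B3LYP-D3(BJ)/def2-SVP in the gas phase. The treatment after Grimme gives a barrier that comes to 17.8 kcal/mol above the complex of the two partners, in free energy (low modes after Grimme, 1 M) at ωB97M-V/def2-TZVP//B3LYP-D3(BJ)/def2-SVP in the gas phase.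

Where does the step lead? The path shows a reaction energy of -72.8 kcal/mol between the minima at the two ends of the path, in electronic energy at B3LYP-D3(BJ)/def2-SVP in the gas phase. It also shows a reaction energy of -81.3 kcal/mol between the minima at the two ends of the path, in electronic energy at ωB97M-V/def2-TZVP//B3LYP-D3(BJ)/def2-SVP in the gas phase.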